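In `C/[CH:6]=[CH:1]\N.C[CH2:7][CH:8]=O>>C[CH:6]([CH:1](N)[CH:8]=O)[CH2:7]C`, an amino group sits on C1 and a methyl group on C6, at the two ends of a carbon-carbon double bond; a methyl group sits on C7, next to C8, which carries the aldehyde oxygen.

A class means here the same pattern of bonds that form, break or change their order, between the same elements; its members are steps of two public data sets, computed anew.

What are the two molecules? The one with C1 and C6 is `C/[CH:6]=[CH:1]\N`, an enamine: an alkene with its amino group directly on a carbon of the double bond. It is drawn with the methyl and amino groups on the same side of that double bond, and C1 and C6 each carry one hydrogen. The other is propanal, `C[CH2:7][CH:8]=O`. Its chain runs from a methyl group through the methylene carbon C7, with two hydrogens, to the aldehyde carbon C8, with one hydrogen and the doubly bonded oxygen.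

Which bonds change? Between the two carbons of propanal, C7-C8 breaks. C7 gains a bond to C6, so C7-C6 forms, and C8 gains a bond to C1, so C8-C1 forms. Two bonds form and one breaks, while C1-C6 drops to a single bond. The bonds to hydrogen, the carbon-nitrogen bond and the carbon-oxygen double bond stay as drawn.

How are the reacting atoms arranged at the saddle point? There C1, C6, C7 and C8 form a ring of four atoms.

What is new in the product, `C[CH2:7][CH:6](C)[CH:1](N)[CH:8]=O`? C6 bears its methyl group and an ethyl group attached through C7, and C1 bears its amino group and the aldehyde group attached through C8.

Counted from the separated molecules: electronic energies, gas phase, geometries from B3LYP-D3(BJ)/def2-SVP throughout. +0.4 kcal/mol: by so much this step's barrier moves from M06-2X/def2-TZVP, 66.1 kcal/mol, to ωB97M-V/def2-TZVP, 66.5 kcal/mol. The 189 steps of its class computed alike show +0.1 kcal/mol in the median for that change, eight of ten between -1.0 kcal/mol and +1.5 kcal/mol: this step lies inside that span. A small median move, +0.1 kcal/mol: what counts on a next step of this class computed alike is the allowance, 1.4 kcal/mol around the barrier at M06-2X/def2-TZVP with the median added: it held in eight of ten or more of these steps. For this step too the sum came within the allowance: 66.2 kcal/mol, 0.3 kcal/mol from its barrier at ωB97M-V/def2-TZVP; taken as it is, the barrier at M06-2X/def2-TZVP misses that at ωB97M-V/def2-TZVP by 0.4 kcal/mol; this step is itself among the 189 steps counted.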